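`CC(=O)N(C)c1cc[c:2]([N:6]=[N+:1]=[N-:4])[n:9]c1`

Bond to make: N9-N4 forms, joining the pyridine ring nitrogen N9 to the terminal azide nitrogen N4. Nothing breaks as drawn. C2-N6 gains double-bond character, and N1-N4, drawn as a double bond in the azide, becomes a bond of the new ring.

The reactant is `CC(=O)N(C)c1ccc(N=[N+]=[N-])nc1`, or with labels `CC(=O)N(C)c1cc[c:2]([N:6]=[N+:1]=[N-:4])[n:9]c1`. It is a pyridine with two groups on it. The azide chain hangs off ring carbon C2, and runs N6, then the central N1, then the terminal N4. As drawn, the central nitrogen carries a formal plus charge and the terminal one a formal minus charge. C2 is the direct ring neighbour of N9, which carries no substituent in the reactant. The other neighbour of N9 is a ring carbon with a hydrogen on it.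

The second group is an amide, attached through its nitrogen, which also bears a methyl group and an acetyl group. It sits on the ring carbon across the ring from C2, and a single ring carbon with its hydrogen separates it from N9.

The product is `CC(=O)N(C)c1ccc2nnnn2c1`, or with labels `CC(=O)N(C)c1cc[c:2]2[n:6][n:1][n:4][n:9]2c1`. It is an isomer of the reactant with no formal charges drawn. A five-membered ring of four nitrogens and one carbon is now fused to the six-membered ring. It runs C2, N6, N1, N4, N9 and back to C2, and the atoms C2 and N9 belong to the six-membered ring as well. The amide group stays unchanged on the same ring carbon of the six-membered ring, one ring carbon away from N9.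

A card of this reaction's class is counted over 53 reactions that we have computed ourselves, each with a path that joins its two ends; each is, as drawn, an azide-tetrazole ring closure; all of them start from a 2-azidopyridine with a group at position 5. The level is ωB97M-V/def2-TZVP//B3LYP-D3(BJ)/def2-SVP in the gas phase, the energies are electronic, and a barrier counts from the minimum at the reactant end of the path. Eight of ten barriers of the card lie between 19.9 kcal/mol and 20.5 kcal/mol; the median is 20.2 kcal/mol. The card's test on itself: each member is left out in turn and given the median of the others; the mean absolute error is 0.2 kcal/mol, and 100% of the estimates lie within two kcal/mol. The card's estimate for this reaction, made without it, comes to 20.2 kcal/mol. Computed for this reaction itself, the barrier is 20.3 kcal/mol. This barrier lies inside the span in which eight of ten of the card's barriers lie. At 0.1 kcal/mol too low, the estimate's miss is about as large as the card's mean error of 0.2 kcal/mol. At the saddle point, N9-N4 measures 1.97 Å to 1.98 Å in eight of ten of the card's reactions, 1.98 Å by the card's estimate and 1.97 Å in the calculation. Judged by how far the bond changes have come, the transition state is early.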